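The question is how high the barrier of the step `CCOc1ccc[n:9]c1.C[CH2:1][Cl:8]>>CCOc1ccc[n+:9]([CH2:1]C)c1.[Cl-:8]` stands, how long the two changing bonds are at its transition state and what that transition state looks like.

The forecaster saw the structures, the bonds that change, the level and the medium. The numbers of the calculation stayed hidden from it.

As drawn, from left to right, this step is a Menshutkin-type alkylation of an azine at nitrogen by an alkyl halide. Partner A is `CCOc1ccc[n:9]c1`, which bears N9, and partner B is `C[CH2:1][Cl:8]`, which bears C1 and Cl8. The ring of partner A has six atoms, five carbons and N9, and one ring carbon stands between N9 and the carbon that bears the ethoxy group. In partner B, C1 bears Cl8, two hydrogens and a methyl group. Two bonds change: N9-C1 forms and C1-Cl8 breaks. The drawn products are the cation `CCOc1ccc[n+:9]([CH2:1]C)c1`, with the positive charge on N9, and the anion `[Cl-]`.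

The forecaster pictured N9 attacking C1 from the back side, with C1-Cl8 stretching until chloride leaves. It reasoned that the alkyl group on C1 would slow that attack slightly and that C1 would remain a readily substituted primary centre. The forecaster thought the ethoxy group would withdraw a little electron density from the ring. It reasoned that N9 would stay about as nucleophilic as the nitrogen of the unsubstituted ring, perhaps marginally less. It expected chloride to be a moderate leaving group. The forecaster reasoned that the polar continuum would stabilise the charge separation of a neutral pair becoming an ion pair. The forecaster judged the step sluggish, and it inferred a barrier in free energy from that. At the transition state it expected C1-Cl8 to be stretched beyond its normal length, and it expected N9-C1 to be still long beside the final bond. The forecaster thought the solvent would make the step roughly thermoneutral to mildly exergonic, and it concluded that the transition state would be central.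

Now the geometry. The path has a single stage. On the nitrogen side, the optimised product has N9-C1 measuring 1.49 Å at the product end of the path. The saddle point has N9-C1 measuring 2.23 Å at the transition state. The forecast of 2.10 Å for N9-C1 came out 0.13 Å too short, which counts as a hit.

On the chlorine side, the path starts with C1-Cl8 measuring 1.84 Å at the reactant end of the path. The saddle point has C1-Cl8 measuring 2.35 Å at the transition state. The forecast of 2.40 Å for C1-Cl8 came out 0.05 Å too long, which counts as a hit. The three reacting atoms there form an angle N9-C1-Cl8 of 162° at the transition state.

Next comes the bonding at that point. The charges are IAO charges and the bond orders are of Wiberg's kind, in the IAO basis, at B3LYP-D3(BJ)/ma-def2-SVP (with p functions on hydrogen). The saddle point carries a bond order of 0.29 for N9-C1 at the transition state and a bond order of 0.46 for C1-Cl8. N9-C1 has covered 31% of the way to its product bond order, and C1-Cl8 has covered 51% of the way to its product bond order. As for charge, partner A has given up 0.22 e of charge at the transition state, and partner B has taken up 0.22 e of charge at the transition state. On average the two forming and breaking bonds stand at 41% of their change in bond order at the transition state. The blind forecast that the transition state would be central holds: the saddle point is central.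

Now the energies. What follows is free energy (harmonic, 1 M) at ωB97M-V/def2-TZVP on geometries from B3LYP-D3(BJ)/ma-def2-SVP (with p functions on hydrogen) in a conductor-like polarizable continuum model of acetonitrile wherever nothing else is named, with each barrier counted from the complex of the two partners; the geometries were optimised in that medium too. For the cost of the change of shape, the 1.5 kcal/mol of electronic energy to distort partner A, the 20.6 kcal/mol of electronic energy to distort partner B and the electronic interaction energy of -8.3 kcal/mol between them add up to the barrier of 13.8 kcal/mol in electronic energy above the separated molecules at B3LYP-D3(BJ)/ma-def2-SVP (with p functions on hydrogen) in a conductor-like polarizable continuum model of acetonitrile. The electronic distortion energy of partner B at B3LYP-D3(BJ)/ma-def2-SVP (with p functions on hydrogen) in a conductor-like polarizable continuum model of acetonitrile, 20.6 kcal/mol, is larger than that of partner A, 1.5 kcal/mol. For the whole step, the calculation gives a -12.9 kcal/mol reaction energy in free energy (harmonic, 1 M) between the minima at the two ends of the path at ωB97M-V/def2-TZVP//B3LYP-D3(BJ)/ma-def2-SVP (with p functions on hydrogen) in a conductor-like polarizable continuum model of acetonitrile. At this level and between these minima, the step is more exergonic than the forecaster expected. The step has to pass a barrier in free energy (harmonic, 1 M) above the complex of the two partners at ωB97M-V/def2-TZVP//B3LYP-D3(BJ)/ma-def2-SVP (with p functions on hydrogen) in a conductor-like polarizable continuum model of acetonitrile that comes to 24.1 kcal/mol. The blind forecast of 27.0 kcal/mol for the barrier in free energy (harmonic, 1 M) above the complex of the two partners at ωB97M-V/def2-TZVP//B3LYP-D3(BJ)/ma-def2-SVP (with p functions on hydrogen) in a conductor-like polarizable continuum model of acetonitrile came out 2.9 kcal/mol too high.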